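In `CO/[CH:5]=[CH:8]/[CH:6]=[CH2:4]` a methoxy group sits on C5, one end of the four-carbon chain, while the other end, C4, is a methylene end that carries hydrogens alone. In `COC[CH:3]=[S:7]` a methoxymethyl group sits on C3, the carbon that is double-bonded to S7. The reaction as drawn is `CO/[CH:5]=[CH:8]/[CH:6]=[CH2:4].COC[CH:3]=[S:7]>>COC[C@H:3]1[CH2:4][CH:6]=[CH:8][C@H:5](OC)[S:7]1`. As drawn, from left to right, this step is a hetero-Diels-Alder reaction of a diene with a thiocarbonyl compound. C4-C3 and C5-S7 are the two new bonds, and they close a ring of six atoms in which S7 joins C3 to C5. C6-C8 rises to a double bond, whereas C4-C6, C8-C5 and C3-S7 each drop to a single bond.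

How high is the barrier of this step? Which kind of energy stands behind that number, and from which starting point is it counted? A convention has to come first: energies are given in electronic energy at ωB97M-V/def2-TZVP//B3LYP-D3(BJ)/def2-SVP in the gas phase and a barrier is counted from the separated molecules, unless something else is named. The transition state computed for this step is the exo one; the endo one lies lower in energy. For this step the calculation finds a barrier of 6.8 kcal/mol at ωB97M-V/def2-TZVP//B3LYP-D3(BJ)/def2-SVP in the gas phase, in electronic energy, above the separated molecules.

Zero-point energy is the vibrational energy that a molecule retains even in its lowest vibrational state. With this term included, the saddle point stands at a barrier of 8.4 kcal/mol at ωB97M-V/def2-TZVP//B3LYP-D3(BJ)/def2-SVP in the gas phase, in electronic energy with zero-point energy, above the separated molecules. Enthalpy comes next, with a barrier of 7.8 kcal/mol at ωB97M-V/def2-TZVP//B3LYP-D3(BJ)/def2-SVP in the gas phase, in enthalpy, above the separated molecules. The step then shows a barrier of 21.3 kcal/mol at ωB97M-V/def2-TZVP//B3LYP-D3(BJ)/def2-SVP in the gas phase, in free energy (harmonic, 1 atm), above the separated molecules. A separate treatment of the low modes leads to a barrier of 22.1 kcal/mol at ωB97M-V/def2-TZVP//B3LYP-D3(BJ)/def2-SVP in the gas phase, in free energy (low modes after Grimme, 1 atm), above the separated molecules. The standard state is the remaining setting, and the harmonic treatment has a barrier of 19.4 kcal/mol at ωB97M-V/def2-TZVP//B3LYP-D3(BJ)/def2-SVP in the gas phase, in free energy (harmonic, 1 M), above the separated molecules. The low-mode treatment has a barrier of 20.2 kcal/mol at ωB97M-V/def2-TZVP//B3LYP-D3(BJ)/def2-SVP in the gas phase, in free energy (low modes after Grimme, 1 M), above the separated molecules.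

All of these values share one zero. The two partners also form a complex, a minimum at the reactant end of the path. What happens to the numbers when the count begins there? The calculation has a barrier of 7.4 kcal/mol at ωB97M-V/def2-TZVP//B3LYP-D3(BJ)/def2-SVP in the gas phase, in electronic energy, above the complex of the two partners. The same saddle point, with the vibrational term, stands at a barrier of 8.4 kcal/mol at ωB97M-V/def2-TZVP//B3LYP-D3(BJ)/def2-SVP in the gas phase, in electronic energy with zero-point energy, above the complex of the two partners. Enthalpy offers a barrier of 7.2 kcal/mol at ωB97M-V/def2-TZVP//B3LYP-D3(BJ)/def2-SVP in the gas phase, in enthalpy, above the complex of the two partners. Free energy offers a barrier of 11.0 kcal/mol at ωB97M-V/def2-TZVP//B3LYP-D3(BJ)/def2-SVP in the gas phase, in free energy (harmonic, 1 atm), above the complex of the two partners, and the low-mode treatment offers a barrier of 10.0 kcal/mol at ωB97M-V/def2-TZVP//B3LYP-D3(BJ)/def2-SVP in the gas phase, in free energy (low modes after Grimme, 1 atm), above the complex of the two partners.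

How far apart do the two zeros lie at the level of the geometries? Counted from the complex of the two partners the barrier in electronic energy at B3LYP-D3(BJ)/def2-SVP in the gas phase is 3.5 kcal/mol higher than counted from the separated molecules. Keep basis-set superposition in mind: with a double-zeta basis, partners that sit close use each other's basis functions, so the complex and the saddle point both come out a few kcal/mol too low relative to the separated molecules.

Where does the step lead? The step shows a -35.3 kcal/mol reaction energy at B3LYP-D3(BJ)/def2-SVP in the gas phase, in electronic energy, between the minima at the two ends of the path. The path has a -40.9 kcal/mol reaction energy at ωB97M-V/def2-TZVP//B3LYP-D3(BJ)/def2-SVP in the gas phase, in electronic energy, between the minima at the two ends of the path.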